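`C/[C:6]([C:7](O)=[CH2:9])=[C:3](/C)N`

C3-C9 forms. That is the one new bond I have to make. The other three labelled bonds only shift. C7-C9 drops to a single bond. C7-C6 rises to a double bond. C6-C3 drops to a single bond. Nothing is cut outright.

I start from `C/[C:6]([C:7](O)=[CH2:9])=[C:3](/C)N`. C9 is the methylene end. C7 carries the hydroxyl group. C6 carries a methyl group. C3 carries a methyl group and the amino group. The chain runs C9, C7, C6, C3, with double bonds at both ends of it. I join the two ends, so a ring closes, and I arrive at `C[C:6]1=[C:7](O)[CH2:9][C:3]1(C)N`. In it C3 has four single bonds, and the remaining double bond lies between C6 and C7. At the saddle point the reacting atoms form a ring of four atoms: C3, C6, C7, C9.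

Now I need an energy, and an energy needs a convention. I fix it once: barriers are counted from the minimum at the reactant end of the path; unless something else is named they are given in electronic energy, in the gas phase, at B3LYP-D3(BJ)/def2-SVP. That level is also the one at which the saddle point and the minima on both sides of it were optimised. Every other level is a single point on those geometries.

What is open? How high is the barrier for this ring closure? How many kilocalories does the number move when I change the level? Does the dispersion term matter for it? And what does the product cost relative to the reactant?

I take the shifts one at a time. I begin with the dispersion term, and the calculation gives a plain reply: at B3LYP-D3(BJ)/def2-SVP, in electronic energy, the D3(BJ) dispersion term moves the barrier, counted from the minimum at the reactant end of the path, by 0.2 kcal/mol, which counts as about the same. Next I change to another level, and the calculation finds that in electronic energy in the gas phase, the change from B3LYP-D3(BJ)/def2-SVP to M06-2X/def2-TZVP//B3LYP-D3(BJ)/def2-SVP raises the barrier, counted from the minimum at the reactant end of the path, by 3.3 kcal/mol. One level is left, and for it the calculation finds that in electronic energy in the gas phase, the change from B3LYP-D3(BJ)/def2-SVP to ωB97M-V/def2-TZVP//B3LYP-D3(BJ)/def2-SVP raises the barrier, counted from the minimum at the reactant end of the path, by 1.8 kcal/mol.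

Now the barriers themselves, side by side. According to the calculation, on the geometries optimised at B3LYP-D3(BJ)/def2-SVP, the saddle point's and those of the minima on both sides, the barrier in electronic energy above the minimum at the reactant end of the path in the gas phase comes to 34.2 kcal/mol at B3LYP-D3(BJ)/def2-SVP, 34.4 kcal/mol at B3LYP/def2-SVP, 37.4 kcal/mol at M06-2X/def2-TZVP and 36.0 kcal/mol at ωB97M-V/def2-TZVP.

The reaction energies get their own turn, in the same order of levels. At the geometry's own level the calculation gives a reaction energy of 10.9 kcal/mol in electronic energy between the minima at the two ends of the path at B3LYP-D3(BJ)/def2-SVP in the gas phase. With the dispersion term left out it gives a reaction energy of 10.5 kcal/mol in electronic energy between the minima at the two ends of the path at B3LYP/def2-SVP//B3LYP-D3(BJ)/def2-SVP in the gas phase. The next single points give a reaction energy of 9.7 kcal/mol in electronic energy between the minima at the two ends of the path at M06-2X/def2-TZVP//B3LYP-D3(BJ)/def2-SVP in the gas phase. The final single points give a reaction energy of 7.7 kcal/mol in electronic energy between the minima at the two ends of the path at ωB97M-V/def2-TZVP//B3LYP-D3(BJ)/def2-SVP in the gas phase.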